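Let me start where the forecaster started. It had the two structures, the bonds that change, the level and the medium. It had no number from the calculation. I write the step down: `C/[N:5]=[N+:8](\C)[N-:9]C1CC1.C[C:6]#[C:4]Br>>C[N:5]1[N:8](C)[N:9](C2CC2)[C:4](Br)=[C:6]1C`.

As drawn, from left to right, this step is a 1,3-dipolar cycloaddition of an azimine to an alkyne.

Partner A is `C/[N:5]=[N+:8](\C)[N-:9]C1CC1`, which bears N5, N8 and N9, and partner B is `C[C:6]#[C:4]Br`, which bears C4 and C6.

I read the nitrogen chain atom by atom. N5 carries a methyl group and a double bond to N8. N8 sits in the middle, with a methyl group and the formal positive charge. N9 carries the cyclopropyl group and the formal negative charge. On the alkyne, C4 bears the bromine and C6 bears a methyl group. Two bonds form, N5-C6 and N9-C4, and a ring of five atoms closes, three nitrogens and two carbons. C6-C4 is drawn triple on the left and double on the right, and N5-N8 goes from double to single.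

Now I follow the forecast. The forecaster reasoned that N9 would be the more nucleophilic end, with its formal negative charge and its cyclopropyl group. It reasoned that C4 would be the more electrophilic carbon, with the bromine pulling by induction. From that pairing, N9-C4 should be the shorter of the two forming distances at the transition state. N5-C6 should be the longer one, at the less charged end. The forecaster expected a moderate difference between them, with the two ends differing by substituents and not by element.

Then the height. The forecaster reasoned that the cost in enthalpy would be joined by an entropic penalty for bringing two molecules together. The forecaster inferred a value for the barrier in free energy from those two parts. The forecaster pictured partial bonds and a geometry between the separated reactants and the ring. The forecaster concluded that the transition state would be central.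

I turn to the calculation and take the lengths one at a time. For the bond at the methyl end, the calculation arrives at an N5-C6 distance of 2.19 Å at the transition state.

The forecast of 2.35 Å for N5-C6 is 0.16 Å longer than the calculated value.

The bond at the bromine end comes out with an N9-C4 distance of 2.19 Å.

The forecast of 2.18 Å for N9-C4 is 0.01 Å shorter than the calculated value and counts as a hit.

The closed ring has an N5-C6 distance of 1.41 Å at the product end of the path and an N9-C4 distance of 1.44 Å.

How far have the bonds come? I fix the terms: charges are IAO charges and bond orders are Wiberg bond orders in the IAO basis, at B3LYP-D3(BJ)/def2-SVP. The saddle point carries an N5-C6 bond order of 0.32 at the transition state and an N9-C4 bond order of 0.31. The two forming bonds have made 30% of their change in bond order on average.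

The blind forecast that the transition state would be central does not hold: the saddle point is early.

Along the path the bonds change in one stage.

I check the charge next. Partner A has given up 0.11 e of charge at the transition state, and partner B has taken up 0.11 e of charge at the transition state. The orbitals belong beside that. The gap from the HOMO of partner B to the LUMO of partner A at B3LYP-D3(BJ)/def2-SVP, 6.3 eV, is larger than the gap from the HOMO of partner A to the LUMO of partner B at B3LYP-D3(BJ)/def2-SVP, 5.7 eV.

Now the energies, and I set the convention: what follows is free energy (harmonic, 1 M) at PBE0-D3(BJ)/def2-TZVP on geometries from B3LYP-D3(BJ)/def2-SVP in the gas phase wherever nothing else is named, with each barrier counted from the separated molecules. For the step as a whole, the calculation arrives at a reaction energy of -45.8 kcal/mol in free energy (harmonic, 1 M) between the separate, relaxed molecules of the two sides at PBE0-D3(BJ)/def2-TZVP//B3LYP-D3(BJ)/def2-SVP in the gas phase.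

How is the climb built up? The electronic distortion energy of partner B at B3LYP-D3(BJ)/def2-SVP in the gas phase, 14.9 kcal/mol, is larger than that of partner A, 13.5 kcal/mol. The 13.5 kcal/mol of electronic energy to distort partner A, the 14.9 kcal/mol of electronic energy to distort partner B and the electronic interaction energy of -16.7 kcal/mol between them add up to the barrier of 11.7 kcal/mol in electronic energy above the separated molecules at B3LYP-D3(BJ)/def2-SVP in the gas phase.

One figure remains, the climb in free energy, and the calculation sets it at a barrier in free energy (harmonic, 1 M) above the separated molecules at PBE0-D3(BJ)/def2-TZVP//B3LYP-D3(BJ)/def2-SVP in the gas phase that comes to 26.4 kcal/mol.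

The blind forecast of 24.0 kcal/mol for the barrier in free energy (harmonic, 1 M) above the separated molecules at PBE0-D3(BJ)/def2-TZVP//B3LYP-D3(BJ)/def2-SVP in the gas phase lies 2.4 kcal/mol under the calculated value.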